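The reactant is an unsaturated primary amide: a trisubstituted alkene bearing two methyl groups is joined through a methylene group to the amide carbonyl carbon. The labelled reaction is `CC(C)=[CH:5][CH2:2][C:3](N)=[O:9]>>CC(C)=[CH:5][O:9][C:3](N)=[CH2:2]`. In the product the alkene carbon is bonded to oxygen, and the former methylene group is a terminal alkene carbon. As drawn, C5-O9 forms and C5-C2 breaks, and the reacting atoms form a ring of four atoms at the transition state.

The Wiberg bond orders (IAO basis, at B3LYP-D3(BJ)/def2-SVP) of the bonds that change, each at the reactant end of the path, at the transition state and at the product end: C5-O9 0.01, 0.54, 1.00; C5-C2 1.02, 0.51, 0.00; C3-C2 0.94, 1.19, 1.72; C3-O9 1.72, 1.34, 1.02. The synchronicity at the transition state is 0.97: it is counted only over the bonds that form or break (C5-O9 and C5-C2), not over those that only change their order, and 1 would mean that all of them have gone through the same share of their change in bond order.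

The IAO charges on the labelled atoms, at B3LYP-D3(BJ)/def2-SVP, in e, again at the reactant end of the path, the transition state and the product end: C5 -0.17, 0.04, 0.02; C2 -0.29, -0.47, -0.48; C3 0.44, 0.42, 0.32; O9 -0.49, -0.39, -0.31. C2 is the methylene carbon of the reactant, placed between the alkene and the amide carbon C3, and among the labelled atoms C2 has become more negative by 0.18 e on the way to the transition state, more than any other. C5 is the alkene carbon that carries one hydrogen and stands next to the carbon with the two methyl groups; on the way to the transition state C5 has become more positive by 0.21 e: the largest such shift among the labelled atoms. By the transition state the larger part of the shift in charge on the labelled atoms has taken place. Reactant end of the path, transition state, product end: in that order, the sum of the Wiberg orders of the changing bonds that end at one atom: C2 (C5-C2 and C3-C2): 1.96, 1.70, 1.72, the transition state's neither the lowest nor the highest of the three by as much as 0.10; C5 (C5-O9 and C5-C2): 1.03, 1.05, 1.00, all three within 0.10 of each other.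

For the passage of C5 from the methylene carbon to the carbonyl oxygen through the four-membered ring, the calculation gives an 87.8 kcal/mol barrier in electronic energy above the minimum at the reactant end of the path at ωB97M-V/def2-TZVP//B3LYP-D3(BJ)/def2-SVP in the gas phase.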